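Which bonds change in `CC[S@@:1](=[O:4])[S:9][CH3:5]>>CC[S:1][OH:4].[S:9]=[CH2:5]`, and between which named atoms?

S1 of the reactant `CC[S@@:1](=[O:4])[S:9][CH3:5]` carries an ethyl group, a double bond to O4 and a single bond to S9; S9 bears the methyl carbon C5, and H5 is one of the three hydrogens on C5. The step drawn here, read from left to right, is a syn elimination of a thiosulfinate over five centres, giving a thiocarbonyl compound and a sulfenic acid.

Two bonds break and one forms. H5 passes from carbon to oxygen: the H5-C5 bond breaks and the H5-O4 bond forms. The S9-S1 bond breaks, which separates the two fragments. C5-S9 rises to a double bond, and S1-O4 drops to a single bond. At the saddle point S1, O4, H5, C5 and S9 form a ring of five atoms. New in the products are the hydrogen on O4 of `CC[S:1][OH:4]`, where S1 now bears the ethyl group and O4, and the double bond of `[CH2:5]=[S:9]`, where C5 now bears two hydrogens and S9.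

The two barriers told here count from the reactant at its lowest located minimum; in this class one molecule passes through the saddle point; all at B3LYP-D3(BJ)/def2-SVP in the gas phase, the geometries and harmonic frequencies too. The zero-point energy is the vibrational energy left at absolute zero; the saddle point's share less the starting point's is added to the electronic barrier. With zero-point energy the barrier of this step reads 14.3 kcal/mol, in electronic energy 17.5 kcal/mol: they differ by the correction, -3.2 kcal/mol. Counted over 32 of the class's steps, the correction has a median of -3.6 kcal/mol; the middle four fifths reach from -3.7 kcal/mol to -3.3 kcal/mol; the step told here lies over that range. An estimate for a further step of the class: its electronic barrier with 3.6 kcal/mol taken off, give or take 0.3 kcal/mol; at least four counted steps in five bear that out. 17.5 kcal/mol less 3.6 kcal/mol leaves 13.9 kcal/mol; computed: 14.3 kcal/mol; the gap, 0.4 kcal/mol, lies outside the margin. A basis as small as def2-SVP describes oxidised sulfur poorly. This step's electronic barrier is better taken from ωB97M-V/def2-TZVP, which on the same geometries gives 28.1 kcal/mol.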